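I start with the bonds in `F[C:7]([CH:2]=[CH2:6])=[CH2:9].c1coc([CH:3]=[S:4])n1>>F[C:7]1=[CH:2][CH2:6][C@@H:3](c2ncco2)[S:4][CH2:9]1`. Two bonds form: C6-C3 and C9-S4. C3-S4 drops to a single bond. C6-C2 and C7-C9 drop to single bonds, and C2-C7 rises to a double bond. Fluorine stays on C7, the five-membered ring stays on C3, and a ring of six atoms closes.

As drawn, from left to right, this step is a hetero-Diels-Alder reaction of a diene with a thiocarbonyl compound.

Good. One saddle point lies between these two ends. What do I call its height? Which kind of energy do I use? From which zero do I count? I fix a convention before I quote anything. Unless something else is named, barriers are counted from the separated molecules and given in electronic energy, in the gas phase, at ωB97M-V/def2-TZVP//B3LYP-D3(BJ)/def2-SVP. On that footing, the saddle point stands at an 8.7 kcal/mol barrier at ωB97M-V/def2-TZVP//B3LYP-D3(BJ)/def2-SVP in the gas phase, in electronic energy, above the separated molecules. That is my reference value.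

Now I go through the kinds of energy one at a time. Zero-point energy is the vibrational energy that a molecule keeps even at absolute zero. Adding it, I note a 9.7 kcal/mol barrier at ωB97M-V/def2-TZVP//B3LYP-D3(BJ)/def2-SVP in the gas phase, in electronic energy with zero-point energy, above the separated molecules. Next I write down a 9.2 kcal/mol barrier at ωB97M-V/def2-TZVP//B3LYP-D3(BJ)/def2-SVP in the gas phase, in enthalpy, above the separated molecules. After that I get a 22.4 kcal/mol barrier at ωB97M-V/def2-TZVP//B3LYP-D3(BJ)/def2-SVP in the gas phase, in free energy (harmonic, 1 atm), above the separated molecules. Now I change the treatment of the low modes. That gives a 23.2 kcal/mol barrier at ωB97M-V/def2-TZVP//B3LYP-D3(BJ)/def2-SVP in the gas phase, in free energy (low modes after Grimme, 1 atm), above the separated molecules. Then comes the standard state. I move to a 20.5 kcal/mol barrier at ωB97M-V/def2-TZVP//B3LYP-D3(BJ)/def2-SVP in the gas phase, in free energy (harmonic, 1 M), above the separated molecules. With both changes made, I reach a 21.3 kcal/mol barrier at ωB97M-V/def2-TZVP//B3LYP-D3(BJ)/def2-SVP in the gas phase, in free energy (low modes after Grimme, 1 M), above the separated molecules.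

Now the zero itself. Two partners give me two candidates: the separated molecules and the complex they form. How far apart do those two zeros lie? Counted from the complex of the two partners the barrier in electronic energy at B3LYP-D3(BJ)/def2-SVP in the gas phase is 2.9 kcal/mol higher than counted from the separated molecules. The depth of the complex is no sharp number here: in a double-zeta basis close partners borrow each other's basis functions, and that lowers both the complex and the transition state by a few kcal/mol against the separated molecules. Where does the saddle point stand above the complex? Here the calculation has a 10.0 kcal/mol barrier at ωB97M-V/def2-TZVP//B3LYP-D3(BJ)/def2-SVP in the gas phase, in electronic energy, above the complex of the two partners. Counting once more from that zero, I find a 13.4 kcal/mol barrier at ωB97M-V/def2-TZVP//B3LYP-D3(BJ)/def2-SVP in the gas phase, in free energy (harmonic, 1 M), above the complex of the two partners.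

Where does the step lead? The path ends with a reaction energy of -37.3 kcal/mol at ωB97M-V/def2-TZVP//B3LYP-D3(BJ)/def2-SVP in the gas phase, in electronic energy, between the minima at the two ends of the path. I also get a reaction energy of -30.9 kcal/mol at B3LYP-D3(BJ)/def2-SVP in the gas phase, in electronic energy, between the minima at the two ends of the path.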